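The question is which bonds change in the step `C[SiH:5](C)[O:9]/[CH:6]=[CH:1]\[C:2](C1OCCO1)=[O:7]>>C[SiH:5](C)[O:7]/[C:2](C1OCCO1)=[CH:1]\[CH:6]=[O:9]`, and how high its barrier is.

The O7-Si5 bond forms and the O9-Si5 bond breaks. These are the only two bonds made or lost outright, and both are bonds of Si5. The dimethylsilyl group, with its two methyl groups and its hydrogen intact, leaves O9 and ends on O7.

The remaining changes lie along the chain that joins the two oxygens: O9, C6, C1, C2, O7. In the reactant, O7 is the ketone oxygen on C2 and O9 is the ether oxygen on the vinyl carbon C6, so the chain carries the double bonds O7-C2 and C1-C6, and single bonds at C2-C1 and C6-O9. C2-C1 rises to a double bond, and C6-O9 rises to a double bond. O7-C2 drops to a single bond, and C1-C6 drops to a single bond. Every bond of the chain therefore changes its drawn order, and the chain itself stays connected from end to end. The ketone at C2 becomes a silyl enol ether, and the silyl enol ether at C6 becomes an aldehyde.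

Each carbon keeps the group it carried: a hydrogen on C1, a hydrogen on C6 and the dioxolane ring on C2. That ring is five-membered with two oxygens, and none of its bonds is among those that change. As drawn, O9 and C2 stand cis across the C1-C6 double bond of the reactant, and O7 and C6 stand cis across the C2-C1 double bond of the product. Reactant and product are isomers, so the step needs no second molecule: the silyl group passes from one oxygen to the other within the same molecule. What remains is the height of the barrier to that transfer.

No structure was relaxed in a solvent: each number there rests on single points at the gas-phase geometries and is set against the gas phase; energies are electronic, at B3LYP-D3(BJ)/def2-SVP, the barrier counted from the minimum at the reactant end of the path; 0.5 kcal/mol or less counts as about the same. The calculation gives this step a barrier of 7.6 kcal/mol in the gas phase. Acetonitrile leaves the barrier unchanged to the tenth of a kcal/mol in the conductor-like model and lowers it by 0.3 kcal/mol in SMD: both count as about the same as in the gas phase. Toluene leaves the barrier unchanged to the tenth of a kcal/mol in the conductor-like model and lowers it by 0.1 kcal/mol in SMD: both count as about the same as in the gas phase. Between the two solvents in the conductor-like model the barrier differs by 0.0 kcal/mol, which counts as about the same. The charges are IAO charges. The labelled atoms are the silicon Si5, the ketone oxygen O7, the ether oxygen O9 and the chain carbons C1, C2 and C6; at them O7-Si5 forms, O9-Si5 breaks, C2-C1 and C6-O9 rise to double bonds, and O7-C2 and C1-C6 drop to single bonds. At the transition state the labelled atoms bear about as much charge, signs aside, as at the reactant end of the path. Take 100 steps computed alike whose labelled atoms bear about as much charge, signs aside, at the transition state: acetonitrile in the conductor-like model lowers the barrier in 48 of them, leaves it about the same in 35 and raises it in 17; this step is among the 35 with about the same barrier; in SMD acetonitrile leaves this step's barrier about the same.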